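I begin with the drawing: `C1C[N+:2]([O-:1])=[CH:8]C1.N#CC[N:4]=[CH2:3]>>N#CC[N:4]1[O:1][N:2]2CCC[C@H:8]2[CH2:3]1`. Partner A is `[O-:1][N+:2]1=[CH:8]CCC1`, which bears O1, N2 and C8, and partner B is `[CH2:3]=[N:4]CC#N`, which bears C3 and N4. I take partner A atom by atom. O1 carries the negative formal charge. It sits on N2, which carries the positive one. N2 is double-bonded to C8, and both atoms belong to a five-membered ring. C8 bears one hydrogen and one ring carbon. Now partner B. C3 is a methylene end, double-bonded to N4. N4 bears the cyanomethyl group, and the cyano group stands one carbon away from N4. As drawn, from left to right, this step is a 1,3-dipolar cycloaddition of a nitrone to an imine. This way round is computed here as a rival to the other one; whether partners of these two kinds take it in an experiment is not said here.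

Next I list the changes. C8-C3 forms. O1-N4 forms. C8-N2 drops to a single bond. C3-N4 drops to a single bond. The product as drawn has two five-membered rings that share one edge.

I have several questions to settle. Do these bonds change in one stage or in two? How long are the new bonds at the transition state, and how far has each come? Which way does charge move? What does it cost to bend each partner? How high is the barrier, and where does the step end?

I take the path itself now. Along the path the bonds change in one stage. I need one definition for what comes next: by bond order is meant the Wiberg bond order in the IAO basis, by charge the IAO charge, at B3LYP-D3(BJ)/def2-SVP. The optimised structure has 1.86 Å for C8-C3 and 2.16 Å for O1-N4 at the transition state. The same two bonds end with C8-C3 at 1.56 Å at the product end of the path and O1-N4 at 1.53 Å.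

How far has each new bond come? C8-C3 has covered 62% of the way to its product bond order at the transition state. O1-N4 has covered 39% of the way to its product bond order. C8-C3 is further along than O1-N4 at the transition state. Where does that leave the saddle point? The two forming bonds have made 51% of their change in bond order on average at the transition state, and this is a central transition state.

What about the two drawn double bonds? The calculation has C8-N2 with a bond order of 1.19 at the transition state and C3-N4 with a bond order of 1.40.

I turn to the charge. Partner A has given up 0.16 e of charge at the transition state, and partner B has taken up 0.16 e of charge at the transition state.

Now I am ready for energies. The level is ωB97M-V/def2-TZVP//B3LYP-D3(BJ)/def2-SVP in the gas phase and the energies are given in electronic energy, unless something else is named; a barrier is counted from the complex of the two partners. The climb comes out as a barrier in electronic energy above the complex of the two partners at ωB97M-V/def2-TZVP//B3LYP-D3(BJ)/def2-SVP in the gas phase that comes to 25.2 kcal/mol.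

What does the bending cost, and what comes back from the contact between the partners? The 20.9 kcal/mol of electronic energy to distort partner A, the 16.0 kcal/mol of electronic energy to distort partner B and the electronic interaction energy of -26.6 kcal/mol between them add up to the barrier of 10.3 kcal/mol in electronic energy above the separated molecules at B3LYP-D3(BJ)/def2-SVP in the gas phase. I compare the two costs: the electronic distortion energy of partner B at B3LYP-D3(BJ)/def2-SVP in the gas phase, 16.0 kcal/mol, is smaller than that of partner A, 20.9 kcal/mol.

One question remains, the end of the step. The calculation closes it with a reaction energy of 7.6 kcal/mol in electronic energy between the minima at the two ends of the path at ωB97M-V/def2-TZVP//B3LYP-D3(BJ)/def2-SVP in the gas phase.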